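In `CC(=O)[C:1]#[N+:4][O-:2].CNC(=O)[CH:5]=[CH2:6]>>CNC(=O)[C@H:5]1[C:1](C(C)=O)=[N:4][O:2][CH2:6]1` the bonds to be made are C1-C5 and O2-C6, and no pair of atoms bonded on the left is parted on the right.

The step drawn here, read from left to right, is a 1,3-dipolar cycloaddition of a nitrile oxide to an alkene.

The nitrile oxide is a chain of three heavy atoms, C1, N4 and O2, with a triple bond joining C1 to N4 and a single bond joining N4 to O2. N4 carries a formal positive charge and O2 a formal negative charge. C1 bears no hydrogen; its one substituent is an acetyl group, attached through the carbonyl carbon, which also holds a methyl group. In the alkene, a double bond joins C5 to C6. C6 is a methylene end with two hydrogens. C5 bears one hydrogen and the carbonyl carbon of an amide group, whose nitrogen holds one hydrogen and one methyl group.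

As drawn, the new connections join C1 to the substituted alkene carbon C5, and O2 to the methylene carbon C6. C5-C6 drops to a single bond. C1-N4 is drawn as a triple bond in the nitrile oxide and as a double bond in the product. N4 and O2 are joined by a single bond in both drawings, and neither atom carries a formal charge in the product.

New in the product is a five-membered ring of C1, C5, C6, O2 and N4, with the acetyl group on C1 and the amide group on the neighbouring C5, which is now a stereocentre of defined configuration.

Counted from the separated molecules; in this class two molecules meet at the saddle point; all at B3LYP-D3(BJ)/def2-SVP in the gas phase, the geometries and harmonic frequencies too. The energy that vibrations keep at absolute zero, the zero-point energy, differs between starting point and saddle point: that difference is added. A correction of +1.3 kcal/mol leads from 4.9 kcal/mol in electronic energy to 6.2 kcal/mol with zero-point energy. In the 1,460 reactions counted for this class the median correction is +0.8 kcal/mol, four in five from +0.2 kcal/mol to +1.2 kcal/mol. Among these reactions a correction of +0.8 kcal/mol brought the electronic barrier to the one with zero-point energy, within a margin of 0.6 kcal/mol, in at least four cases in five. Here: 5.7 kcal/mol by the sum, 6.2 kcal/mol by the calculation: 0.5 kcal/mol apart, inside the margin.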